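Trust the drawing and nothing else yet: `CO[C:8](=[O:7])[N-:2][N+:4]#[C:6]c1c(F)c(F)c(F)c(F)c1F>>CO[c:8]1[o:7][c:6](-c2c(F)c(F)c(F)c(F)c2F)[n:4][n:2]1`. On the left, C6 carries a pentafluorophenyl ring, five fluorines on six ring carbons, and is drawn with a triple bond to N4. N4 bears the formal plus charge and is bonded to N2, which bears the formal minus charge. N2 is bonded to C8, the carbon of the alkoxycarbonyl group. C8 holds two oxygens: O7, drawn double-bonded to it, and the oxygen of the methoxy group. So the two atoms that meet, C6 and O7, stand at opposite ends of the chain C6, N4, N2, C8, O7. On the right, the drawing has no formal charges and a five-membered ring. That ring carries the methoxy group and the pentafluorophenyl ring.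

As drawn, from left to right, this step is a ring closure of an N-acyl nitrile imine to a 1,3,4-oxadiazole. The ring closes through the carbonyl oxygen of the alkoxycarbonyl group on nitrogen, not through that group's alkoxy oxygen.

The new bond is C6-O7. In the drawn product, N2-C8 gains double-bond character, N4-C6 drops from a triple to a double bond and C8-O7 drops to a single bond. That much is drawing; heights and distances have to come from the calculation.

From here on, energies are given in electronic energy at B3LYP-D3(BJ)/def2-SVP in the gas phase and a barrier is counted from the minimum at the reactant end of the path, unless something else is named. Throughout, by bond order is meant the Wiberg bond order in the IAO basis. The path runs in two stages through a single transition state, with no minimum between them.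

Now to the atoms at hand, C6 and O7. How far apart are they on the way up, and at what energy? Once 26% of the stretch of the path in which the bonds change lies behind, the electronic energy at B3LYP-D3(BJ)/def2-SVP in the gas phase has come to 11.4 kcal/mol above the minimum at the reactant end of the path; C6-O7 measures 2.30 Å (bond order 0.16).

Where does the transition state lie? The transition state comes at 40% of the stretch of the path in which the bonds change. And how far has the bond change come there? Judged by how far the bond change has come at the transition state, 22% (under 40% early, over 60% late), the transition state is early; the per cent of the stretch says where it lies on the way, which is another measure.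

How high does that saddle point stand? The calculation arrives at a barrier that comes to 12.0 kcal/mol above the minimum at the reactant end of the path, in electronic energy at B3LYP-D3(BJ)/def2-SVP in the gas phase. Beside it stands a barrier that comes to 8.3 kcal/mol above the minimum at the reactant end of the path, in electronic energy at ωB97M-V/def2-TZVP//B3LYP-D3(BJ)/def2-SVP in the gas phase.

Back to C6-O7: what do its length and order come to on the far side of the saddle point? Once 49% of the stretch of the path in which the bonds change lies behind, the electronic energy at B3LYP-D3(BJ)/def2-SVP in the gas phase has come to 11.6 kcal/mol above the minimum at the reactant end of the path; C6-O7 measures 2.05 Å (bond order 0.34). At 49% of that stretch the path is not yet at its end: the energy there lies 28.6 kcal/mol above the minimum at the product end of the path. The step as a whole carries a -17.0 kcal/mol reaction energy between the minima at the two ends of the path, in electronic energy at B3LYP-D3(BJ)/def2-SVP in the gas phase. On the same geometries the more reliable ωB97M-V/def2-TZVP gives this step a reaction energy of -26.9 kcal/mol.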